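`O=[N+]([O-])c1cccc([N:9]=[N+:8]=[N-:4])c1.C[C:6]#[CH:2]>>C[c:6]1[n:9](-c2cccc([N+](=O)[O-])c2)[n:8][n:4][cH:2]1`

`COc1ccc([N:9]=[N+:8]=[N-:4])cc1.C[C:6]#[CH:2]>>COc1ccc(-[n:9]2[n:8][n:4][cH:2][c:6]2C)cc1`

Each of the two reactions drawn here, read from left to right, is a 1,3-dipolar cycloaddition of an azide to an alkyne.

One thing differs between the two drawings: the aryl group on N9, a 3-nitrophenyl group in the 3-nitrophenyl member and a 4-methoxyphenyl group in the 4-methoxyphenyl member. The other partner is the same in both: propyne, a terminal alkyne with a methyl group on C6 and a hydrogen on C2. Each azide is a chain of three nitrogens, N9, N8 and N4, with N9 bonded to the aryl ring and N4 at the free end. In both members two bonds form, N9-C6 and N4-C2. No atom leaves and no bond breaks outright: the two ends of the azide close onto the two alkyne carbons, with N8 in the middle of the chain, and C6-C2 stops being a triple bond and becomes a ring bond. The changed group sits directly on N9, an atom that takes on a new bond. On that ring, the nitro group stands meta to the carbon bonded to N9 and the methoxy group stands para to it, both away from the reacting atoms. Each product is a triazole, a five-membered ring of N9, N8, N4, C2 and C6. It carries the aryl group on N9, the methyl group on the neighbouring C6 and a hydrogen on C2.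

Every barrier below is computed at B3LYP-D3(BJ)/def2-SVP in the gas phase; the zero of both barriers is the separated molecules; both kinds of energy rest on the geometries computed at B3LYP-D3(BJ)/def2-SVP, and the harmonic frequencies are computed there too; which barrier is the lower is said only for gaps over 1.0 kcal/mol; the zero-point-corrected energy is the electronic energy plus the zero-point energy of the harmonic vibrations.

In electronic energy, the 3-nitrophenyl member has a barrier of 13.2 kcal/mol and the 4-methoxyphenyl member one of 14.5 kcal/mol: the two lie 1.3 kcal/mol apart, and the 3-nitrophenyl member has the lower barrier.

The 3-nitrophenyl member comes to a barrier of 14.1 kcal/mol in the zero-point-corrected energy, the 4-methoxyphenyl member to one of 15.4 kcal/mol; the 3-nitrophenyl member's is the lower by 1.3 kcal/mol.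

Going from electronic energy to the zero-point-corrected energy, the barrier of the 3-nitrophenyl member moves by +0.9 kcal/mol, that of the 4-methoxyphenyl member by +0.9 kcal/mol; the gap, the 4-methoxyphenyl member's barrier less the 3-nitrophenyl member's, stays at +1.3 kcal/mol: unchanged to the tenth.

For the 420 pairs counted in this class, which 327 reactions make up, a single barrier moves by a median of 0.7 kcal/mol, the gap of a pair by a median of 0.1 kcal/mol, signs left aside; eight of ten gaps stay within 0.2 kcal/mol; among the 226 pairs with a called gap in electronic energy the order is the same in the zero-point-corrected energy for 208, the other way round for none and too close to call for 18; the count takes in this pair too.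

If a further pair of this class is in question, the gap in the zero-point-corrected energy is usually found within 0.2 kcal/mol of the gap in electronic energy; the barriers themselves move at least twice as far: 0.7 kcal/mol in the median against 0.1 kcal/mol; these numbers leave aside how near the harmonic treatment comes to the truth.

For this pair the gap's move is 0.0 kcal/mol: within the 0.2 kcal/mol that covers eight cases of ten; the pair's order holds: the 3-nitrophenyl member has the lower barrier in electronic energy and in the zero-point-corrected energy.

How often such an estimate holds was counted on some computed cases of the class; for further cases it may hold less often.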